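The bonds to make and break in `CC[S@:5](=O)c1cccc(C#N)c1.C[C:8](=[O:7])[O:3][OH:1]>>CC[S@:5](=O)(c1cccc(C#N)c1)=[O:1].C[C:8]([OH:7])=[O:3]` are these: S5-O1 and H1-O7 form, while O1-H1 and O1-O3 break. The step drawn here, read from left to right, is an oxidation of a sulfoxide to a sulfone by a peracid. The barrier is computed for the neutral sulfoxide and the neutral peracid in the gas phase, so it gives no rate, and this step alone does not show how a sulfoxide compares with its sulfide. The sulfoxide `CC[S@:5](=O)c1cccc(C#N)c1` has three groups on its sulfur S5: an ethyl group, an oxygen held by a double bond, and a benzene ring, and S5 is drawn as a stereocentre. That ring carries a cyano group at the meta position, counted from the ring carbon bonded to S5. The peracid `C[C:8](=[O:7])[O:3][OH:1]` is peracetic acid, with a methyl group on C8. C8 is double-bonded to O7 and single-bonded to O3, O3 is joined to O1, and O1 bears H1. O1 is the oxygen that passes to S5. H1 passes from O1 to O7, the two oxygens being in the same peracid molecule. New in the sulfone `CC[S:5](=O)(=[O:1])c1cccc(C#N)c1` is the double bond from S5 to O1, and S5 now bears two oxygens beside its ethyl group and its ring. The other product, acetic acid `C[C:8](=[O:3])[OH:7]`, has the former H1 on O7: C8-O7 drops to a single bond and O3-C8 rises to a double bond. Both barriers are electronic energies in the gas phase, counted from the separated molecules, on geometries from B3LYP-D3(BJ)/def2-SVP. The barrier of this step: 6.8 kcal/mol at B3LYP-D3(BJ)/def2-SVP; 7.8 kcal/mol at B3LYP-D3(BJ)/def2-TZVP; the move, +1.0 kcal/mol. Eight of ten of the 44 steps of its class computed alike show a move between +0.3 kcal/mol and +1.9 kcal/mol, with a median of +1.0 kcal/mol: this step lies inside that span. The barrier at B3LYP-D3(BJ)/def2-TZVP of a next step computed alike is estimated by its barrier at B3LYP-D3(BJ)/def2-SVP with the class's median added, give or take 0.9 kcal/mol: it held in eight of ten or more of these steps. If nothing is added, this step's barrier at B3LYP-D3(BJ)/def2-SVP is 1.0 kcal/mol off the one at B3LYP-D3(BJ)/def2-TZVP; the class's median added gives a sum of 7.8 kcal/mol, 0.0 kcal/mol away: within the allowance. This step is one of the 44 steps counted.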